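`N#C[C:4](C#N)=[CH:9][CH2:5][N:1]=[N+:6]=[N-:2]>>N#C[C:4](C#N)([CH:9]=[CH2:5])[N:2]=[N+:6]=[N-:1]`

`COC(=O)C[C:4](CC(=O)OC)=[CH:9][CH2:5][N:1]=[N+:6]=[N-:2]>>COC(=O)C[C:4](CC(=O)OC)([CH:9]=[CH2:5])[N:2]=[N+:6]=[N-:1]`

Read from left to right, both reactions drawn here are of one class: each is a [3,3]-sigmatropic shift of an allylic azide (Winstein rearrangement).

Both the cyano member and the (methoxycarbonyl)methyl member start from the same reacting framework. C4 is doubly bonded to C9, which carries one hydrogen. C9 is singly bonded to C5, a methylene carbon, and C5 bears the azide through N1, with N6 as the middle nitrogen and N2 at the terminus. In each reaction one bond forms, N2-C4, and one bond breaks, N1-C5. In the same step C5-C9 rises to a double bond and C9-C4 drops to a single bond. N2, the terminal nitrogen of the reactant, is the nitrogen bonded to carbon in the product, and N1 is the terminal one there.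

The group that is changed sits on C4, an atom that gains a bond, and it stands there twice. In the cyano member C4 carries two cyano groups, each joined through its carbon. In the (methoxycarbonyl)methyl member C4 carries two (methoxycarbonyl)methyl groups, each joined through a methylene carbon that bears a methyl ester. C5, C9 and the three nitrogens carry the same substituents in both members. Each product is an azide on a carbon with no hydrogen: C4 bears N2, the two groups of its member and a vinyl group, in which C5 is a terminal methylene bonded doubly to C9.

Both members' barriers are counted from the reactant at its lowest located minimum; every barrier below is an electronic energy in the gas phase; no structure is optimised anew for either level: the geometries are those of B3LYP-D3(BJ)/def2-SVP; a gap is called only where it is larger than 1.0 kcal/mol.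

At M06-2X/def2-TZVP, the cyano member has a barrier of 36.3 kcal/mol and the (methoxycarbonyl)methyl member one of 26.6 kcal/mol: the two lie 9.7 kcal/mol apart, and the (methoxycarbonyl)methyl member has the lower barrier.

At ωB97M-V/def2-TZVP the barrier is 35.2 kcal/mol for the cyano member and 26.1 kcal/mol for the (methoxycarbonyl)methyl member; between the two lies a gap of 9.1 kcal/mol, the (methoxycarbonyl)methyl member being the lower.

Set against M06-2X/def2-TZVP, ωB97M-V/def2-TZVP moves the cyano member's barrier by -1.1 kcal/mol and the (methoxycarbonyl)methyl member's by -0.5 kcal/mol; the gap, the (methoxycarbonyl)methyl member's barrier less the cyano member's, goes from -9.7 kcal/mol to -9.1 kcal/mol: a move of 0.6 kcal/mol.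

Over 106 counted pairs, made of 82 reactions of this class, by size, the median move is 0.9 kcal/mol for a barrier and 0.3 kcal/mol for a gap, and eight gaps of ten move by 0.4 kcal/mol or less; among the 88 pairs with a called gap at M06-2X/def2-TZVP the order is the same at ωB97M-V/def2-TZVP for 88, the other way round for none and too close to call for none; the count takes in this pair too.

When a further pair of the class is taken up, the gap at M06-2X/def2-TZVP stands for the gap at ωB97M-V/def2-TZVP, give or take 0.4 kcal/mol in eight cases of ten; a single barrier is another matter: its median move, 0.9 kcal/mol, is at least twice the gap's, 0.3 kcal/mol; none of these numbers says how accurate either level is.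

With 0.6 kcal/mol, the move of this pair's gap lies beyond the allowance of 0.4 kcal/mol; the pair's order holds: the (methoxycarbonyl)methyl member has the lower barrier at M06-2X/def2-TZVP and at ωB97M-V/def2-TZVP.

How often such an estimate holds was counted on some computed cases of the class; for further cases it may hold less often.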